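`CO[C@@H]1[C@@H](C=O)[C@H:8]2[N:2]=[N:9][C@:6]1(C)[N:7]=[N:4]2`

Start with two bonds, C6-N7 and N4-C8, and find them in the reaction as drawn: `CO[C@@H]1[C@@H](C=O)[C@H:8]2[N:2]=[N:9][C@:6]1(C)[N:7]=[N:4]2>>CO[C@@H]1[C@@H](C=O)[CH:8]=[N:2][N:9]=[C:6]1C.[N:4]#[N:7]`. As drawn, from left to right, this step is a retro-Diels-Alder loss of dinitrogen from the bridged adduct of an azine and an alkene or allene.

What do you have on the left? One bicyclic molecule, in which three bridges of two atoms each span the bridgehead carbons C6 and C8: N2 and N9 in one bridge, N7 and N4 in the second, two ring carbons in the third. And on the right? Two molecules: dinitrogen, built from N4 and N7, and a six-membered ring with two neighbouring nitrogens.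

Which bonds are gone? C6-N7 breaks and N4-C8 breaks. Does any pair of atoms gain a bond it lacked on the left? No, you will find none. What you do find is a change of drawn order in four bonds. N7-N4, double on the left, is triple on the right. C6-N9 rises to a double bond. C8-N2 rises to a double bond. N2-N9 drops to a single bond.

And what sits at the reacting carbons? C6 carries a methyl group and C8 a hydrogen. The ring carbon bonded to C6 bears a methoxy group, and the ring carbon bonded to C8 bears a formyl group.

Each reaction energy is the difference between the separate, relaxed molecules of the two sides: what the product side has, less what the reactant side has; the level is B3LYP-D3(BJ)/def2-SVP in the gas phase, for geometries and harmonic frequencies too; throughout this class one molecule becomes two. The electronic reaction energy of this step, -32.4 kcal/mol, becomes -36.2 kcal/mol with zero-point energy: the correction amounts to -3.8 kcal/mol. The correction is a change in zero-point energy, the energy that every vibration keeps even at absolute zero: one molecule ends as two, so some vibrations have turned into free motion, and the product side holds less zero-point energy. Taking every class together, over 8,144 computed steps in which one molecule becomes two, none larger than 24 non-hydrogen atoms, the median of the corrections is -3.8 kcal/mol and four in five fall between -5.0 kcal/mol and -2.4 kcal/mol; without a class to go by, the estimate is the electronic reaction energy less 3.8 kcal/mol, give or take 1.4 kcal/mol. -4.1 kcal/mol is the median correction of 538 counted steps of this one class; four in five of them lie from -4.4 kcal/mol to -3.8 kcal/mol; the step told here stands at the upper end of that range. The finer rule puts the reaction energy with zero-point energy of a further step of the class at its electronic reaction energy less 4.1 kcal/mol, margin 0.3 kcal/mol (how far that range reaches from its median); neither margin says how accurate a reaction energy is at this level: each measures the spread of the correction. On this step the rule by the count of molecules gives -36.2 kcal/mol, which is the computed value to the tenth. Worked with the class's median, -32.4 kcal/mol less 4.1 kcal/mol comes to -36.5 kcal/mol, 0.3 kcal/mol from the computed -36.2 kcal/mol, inside the class's margin of 0.3 kcal/mol; here the coarser rule comes nearer.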